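Bonds to track in `C[n:3]1[n:6][c:1](-c2c(F)c(F)c(F)c(F)c2F)[o:8][c:2]1=O>>C[N-:3][N+:6]#[C:1]c1c(F)c(F)c(F)c(F)c1F.O=[C:2]=[O:8]`: none forms as drawn, and two break, C1-O8 and N3-C2. Note to self: read the ring carefully, atom by atom. The reactant is a neutral five-membered ring holding two adjacent nitrogens, one oxygen and two carbons, with a carbonyl group on one of those carbons. Going round it: N3 is bonded to N6, N6 is double-bonded to C1, C1 is bonded to O8, O8 is bonded to C2, and C2 closes back on N3. Now the groups on the ring. N3 carries a methyl group. C1 carries a pentafluorophenyl ring through a carbon-carbon bond, with fluorine on all five remaining positions of that aryl ring. C2 carries the carbonyl oxygen and sits between N3 and O8. Those two cuts open the ring and split the molecule into two fragments. One is carbon dioxide, made of C2, O8 and the carbonyl oxygen, and C2-O8 rises to a double bond. The other is an open chain in which C1-N6 is drawn as a triple bond, N6 bears a formal positive charge and N3 bears a formal negative charge.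

For this reaction's class there is a card (a summary in numbers, counted over reactions of one class), made from 33 reactions that we computed ourselves; as drawn, each is a loss of carbon dioxide from a 1,3,4-oxadiazol-2(3H)-one to a nitrile imine; all of them start from a 1,3,4-oxadiazol-2(3H)-one with a methyl, phenyl or pentafluorophenyl group at position 5 and a carbon-bound group on the nitrogen at position 3. The setting: electronic energy, ωB97M-V/def2-TZVP//B3LYP-D3(BJ)/def2-SVP, the gas phase; a barrier is measured from the minimum at the reactant end of the path. On the card the middle eight tenths of the barriers run from 57.3 kcal/mol to 60.1 kcal/mol, around a median of 59.2 kcal/mol. As an estimate for a member left out, the median of the others has a mean absolute error of 0.9 kcal/mol; for 88% of the members it lies within two kcal/mol. Without this reaction in the count the card's median, its estimate, is 59.1 kcal/mol. Computed, this reaction's barrier comes to 59.5 kcal/mol. That lies inside the span of the card's middle eight tenths. At 0.4 kcal/mol too low, the estimate's miss is smaller than the card's mean error of 0.9 kcal/mol. At the saddle point, C1-O8 measures 2.27 Å to 2.46 Å in eight of ten of the card's reactions, 2.30 Å by the card's estimate and 2.42 Å in the calculation; N3-C2 measures 1.66 Å to 1.78 Å in eight of ten of the card's reactions, 1.76 Å by the card's estimate and 1.70 Å in the calculation.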